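`Br[C:7]#[N+:4][O-:8].O=C1CC[CH:1]=[C:2]1Br`

The bonds C7-C1 and O8-C2 have to be made in the labelled reaction `Br[C:7]#[N+:4][O-:8].O=C1CC[CH:1]=[C:2]1Br>>O=C1CC[C@@H:1]2[C:7](Br)=[N:4][O:8][C@:2]12Br`.

The step drawn here, read from left to right, is a 1,3-dipolar cycloaddition of a nitrile oxide to an alkene.

No connection between atoms has to be broken. The left side holds two molecules. One is bromonitrile oxide, with a bromine on C7, a triple bond C7-N4, and O8 on N4; N4 bears a formal positive charge and O8 a formal negative charge. The other is a bromocyclopentenone, a ketone with a five-membered ring and the double bond C1-C2 in that ring. C1 carries one hydrogen and a ring methylene group, while C2 carries bromine and the carbonyl carbon. The right side holds one molecule, a bicyclic ketone in which the cyclopentanone ring shares C1-C2 with a new five-membered ring of C1, C7, N4, O8 and C2. The new bond C7-C1 joins the nitrile oxide carbon to the ring carbon bearing hydrogen, and the new bond O8-C2 joins the oxygen to the ring carbon bearing bromine. C1-C2 drops to a single bond, and C7-N4 is drawn as a double bond. The product shows no formal charges on N4 and O8. C2 has four non-hydrogen neighbours, namely O8, bromine, C1 and the carbonyl carbon, and C1 and C2 are drawn as stereocentres.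

A reaction energy is the difference between the separate, relaxed molecules of the two sides; the comparison is of electronic energies in the gas phase; the geometries come from B3LYP-D3(BJ)/def2-SVP and stay the same at both levels. This step's reaction energy is -43.9 kcal/mol at B3LYP-D3(BJ)/def2-SVP and -51.3 kcal/mol at ωB97M-V/def2-TZVP; that is a shift of -7.4 kcal/mol. Over 1,539 counted steps of this class, the shift has a median of -7.2 kcal/mol, eight of ten from -9.6 kcal/mol to -5.8 kcal/mol; this step, one of those counted, lies inside that span. Given a further step of the class, its reaction energy at B3LYP-D3(BJ)/def2-SVP less 7.2 kcal/mol stands for the one at ωB97M-V/def2-TZVP, allowing 2.4 kcal/mol, as far as that span reaches from the median; the margin tells how well the one level can stand in for the other in this class, not how accurate either is. On this step: -43.9 kcal/mol less 7.2 kcal/mol gives -51.1 kcal/mol; the value computed at ωB97M-V/def2-TZVP is -51.3 kcal/mol; the difference, 0.2 kcal/mol, is inside the margin.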